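The reaction as drawn is `[BH3-:4][NH3+:6].CC[N:5]=[C:3](C)C>>[BH2:4][NH2:6].CC[NH:5][CH:3](C)C`. On the left, B4 carries three hydrogens, H4 among them, and N6 carries three, H6 among them. B4 bears a formal negative charge and N6 a formal positive one, and neither keeps a formal charge on the product side. In the other partner, C3 carries two methyl groups, N5 carries an ethyl group, and a double bond joins the two atoms. Reading the two sides against each other, H4-C3 and H6-N5 form, B4-H4 and H6-N6 break, and C3-N5 drops to a single bond.

As drawn, from left to right, this step is a transfer of two hydrogens from an amine borane to an imine.

The forecaster pictured both hydrogens moving in a single cyclic arrangement. It reasoned that a hydridic H4 should go to an electrophilic C3 and that an acidic H6 should go to a basic N5. It expected this match of polarities to make the transfer comparatively easy. It also expected hydride delivery to a carbon with two alkyl groups to be slower than delivery to an unsubstituted one. The forecaster argued that the methyl groups would make C3 less electrophilic and raise the barrier. For the overall energy, the forecaster expected a clearly downhill step. It reasoned that the new nitrogen-hydrogen and carbon-hydrogen bonds would outweigh the bonds lost. It thought that the loss of the dative link and a weak boron-nitrogen pi bond would limit the gain, but it was mistaken to count that link as lost, since B4-N6 stays in the product as an ordinary covalent bond.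

Any figure for the barrier needs a convention: the level is ωB97M-V/def2-TZVP//B3LYP-D3(BJ)/def2-SVP in the gas phase and the energies are given in electronic energy, unless something else is named; a barrier is counted from the separated molecules. The calculation finds a barrier in electronic energy above the separated molecules at ωB97M-V/def2-TZVP//B3LYP-D3(BJ)/def2-SVP in the gas phase that comes to 11.0 kcal/mol. The blind forecast of 25.0 kcal/mol for the barrier in electronic energy above the separated molecules at ωB97M-V/def2-TZVP//B3LYP-D3(BJ)/def2-SVP in the gas phase lies 14.0 kcal/mol over the calculated value.

The separated molecules are one possible starting point. The two partners also form a complex at the reactant end of the path. The same saddle point then carries a barrier in electronic energy above the complex of the two partners at ωB97M-V/def2-TZVP//B3LYP-D3(BJ)/def2-SVP in the gas phase that comes to 22.2 kcal/mol. The geometries' own level yields a barrier in electronic energy above the separated molecules at B3LYP-D3(BJ)/def2-SVP in the gas phase that comes to 3.6 kcal/mol. Counted from the complex of the two partners the barrier in electronic energy at B3LYP-D3(BJ)/def2-SVP in the gas phase is 14.7 kcal/mol higher than counted from the separated molecules. One caution: in a basis of this size each partner borrows the other's basis functions once the two are close, which lowers the complex and the transition state by a few kcal/mol against the separated molecules (basis-set superposition).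

The structures can also be carried unchanged to other levels of theory. Keeping the structures of the saddle point and of the minima on both sides as B3LYP-D3(BJ)/def2-SVP gave them, the barrier in electronic energy above the separated molecules in the gas phase is 3.6 kcal/mol at B3LYP-D3(BJ)/def2-SVP, 6.2 kcal/mol at B3LYP-D3(BJ)/6-31G(d), 5.5 kcal/mol at PBE0-D3(BJ)/def2-TZVP, 8.7 kcal/mol at ωB97X-D/6-311+G(d,p) and 11.0 kcal/mol at ωB97M-V/def2-TZVP. Each of these can be set against the level that produced the geometries. Going from B3LYP-D3(BJ)/def2-SVP to B3LYP-D3(BJ)/6-31G(d)//B3LYP-D3(BJ)/def2-SVP, in electronic energy in the gas phase, raises the barrier, counted from the separated molecules, by 2.6 kcal/mol. Likewise, going from B3LYP-D3(BJ)/def2-SVP to PBE0-D3(BJ)/def2-TZVP//B3LYP-D3(BJ)/def2-SVP, in electronic energy in the gas phase, raises the barrier, counted from the separated molecules, by 1.9 kcal/mol. In the third comparison, going from B3LYP-D3(BJ)/def2-SVP to ωB97X-D/6-311+G(d,p)//B3LYP-D3(BJ)/def2-SVP, in electronic energy in the gas phase, raises the barrier, counted from the separated molecules, by 5.1 kcal/mol.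

There remains the question of where the step leads. The path ends with a reaction energy of -18.5 kcal/mol in electronic energy between the minima at the two ends of the path at ωB97M-V/def2-TZVP//B3LYP-D3(BJ)/def2-SVP in the gas phase. The same path also has a reaction energy of -16.0 kcal/mol in electronic energy between the minima at the two ends of the path at B3LYP-D3(BJ)/def2-SVP in the gas phase. The step as a whole shows a reaction energy of -26.8 kcal/mol in electronic energy between the separate, relaxed molecules of the two sides at ωB97M-V/def2-TZVP//B3LYP-D3(BJ)/def2-SVP in the gas phase. The blind forecast of -12.0 kcal/mol for the reaction energy in electronic energy between the separate, relaxed molecules of the two sides at ωB97M-V/def2-TZVP//B3LYP-D3(BJ)/def2-SVP in the gas phase lies 14.8 kcal/mol over the calculated value.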